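The question is what "the barrier" means for the step `CC(=O)/[CH:2]=[N+:6](/C)[O-:3].CC(C)[C:5]#[C:4]C>>CC(=O)[C@H:2]1[N:6](C)[O:3][C:4](C)=[C:5]1C(C)C`, and how high it stands. As drawn, C2 carries a hydrogen and an acetyl group and is double-bonded to N6. N6 carries a methyl group and a positive formal charge, and its neighbour O3 carries a negative one. In the other partner, C5 bears the isopropyl group and C4 bears a methyl group, with a triple bond between them. The new bonds C2-C5 and O3-C4 form, and C2-N6 drops to a single bond. The product is a ring of five atoms, C2, N6, O3, C4 and C5, with a double bond between C4 and C5.

The step drawn here, read from left to right, is a 1,3-dipolar cycloaddition of a nitrone to an alkyne.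

From the structures one would expect the acetyl group to lower the frontier orbitals of the dipole. The forecaster reasoned that the filled pi orbital of the alkyne would meet the empty orbital of the nitrone. It judged the alkyl-substituted alkyne a reasonable donor but not an activated one. The isopropyl group on C5 would have to approach the substituted C2, and the internal alkyne should pay some distortion cost in bending toward the two new bonds. The forecaster concluded that the barrier should stand somewhat above that of a terminal or strained alkyne. The forecaster reasoned that gaining two new sigma bonds should make the step strongly exothermic. It thought that lost conjugation of the acetyl group at C2 would trim this somewhat.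

Now for the numbers: unless something else is named, an energy here is an electronic energy at ωB97M-V/def2-TZVP on geometries from B3LYP-D3(BJ)/def2-SVP in the gas phase and a barrier is counted from the separated molecules. The calculation places the saddle point at a barrier of 11.7 kcal/mol in electronic energy above the separated molecules at ωB97M-V/def2-TZVP//B3LYP-D3(BJ)/def2-SVP in the gas phase. The blind forecast of 19.0 kcal/mol for the barrier in electronic energy above the separated molecules at ωB97M-V/def2-TZVP//B3LYP-D3(BJ)/def2-SVP in the gas phase proved 7.3 kcal/mol too high.

The first correction brings a barrier of 12.7 kcal/mol in electronic energy with zero-point energy above the separated molecules at ωB97M-V/def2-TZVP//B3LYP-D3(BJ)/def2-SVP in the gas phase. The enthalpy of activation is the enthalpy difference between the saddle point and the starting molecules, with zero-point and thermal vibrational energy added to the electronic energy of each. Its value here is a barrier of 12.1 kcal/mol in enthalpy above the separated molecules at ωB97M-V/def2-TZVP//B3LYP-D3(BJ)/def2-SVP in the gas phase. Free energy then brings a barrier of 26.8 kcal/mol in free energy (harmonic, 1 atm) above the separated molecules at ωB97M-V/def2-TZVP//B3LYP-D3(BJ)/def2-SVP in the gas phase. Another treatment of the low modes gives a barrier of 26.9 kcal/mol in free energy (low modes after Grimme, 1 atm) above the separated molecules at ωB97M-V/def2-TZVP//B3LYP-D3(BJ)/def2-SVP in the gas phase. The standard state is the remaining choice, and with it comes a barrier of 25.0 kcal/mol in free energy (low modes after Grimme, 1 M) above the separated molecules at ωB97M-V/def2-TZVP//B3LYP-D3(BJ)/def2-SVP in the gas phase.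

The count can also start from the minimum at the reactant end of the path. From there the saddle point stands at a barrier of 18.7 kcal/mol in electronic energy above the complex of the two partners at ωB97M-V/def2-TZVP//B3LYP-D3(BJ)/def2-SVP in the gas phase. The free-energy counterpart is a barrier of 20.4 kcal/mol in free energy (low modes after Grimme, 1 atm) above the complex of the two partners at ωB97M-V/def2-TZVP//B3LYP-D3(BJ)/def2-SVP in the gas phase.

The step leads to the ring. The path ends with a -41.6 kcal/mol reaction energy in electronic energy between the minima at the two ends of the path at ωB97M-V/def2-TZVP//B3LYP-D3(BJ)/def2-SVP in the gas phase. The geometry method yields a -36.2 kcal/mol reaction energy in electronic energy between the minima at the two ends of the path at B3LYP-D3(BJ)/def2-SVP in the gas phase. The separated molecules give a -50.1 kcal/mol reaction energy in electronic energy between the separate, relaxed molecules of the two sides at ωB97M-V/def2-TZVP//B3LYP-D3(BJ)/def2-SVP in the gas phase. On the energy of the whole step, the blind forecast of -38.0 kcal/mol for the reaction energy in electronic energy between the separate, relaxed molecules of the two sides at ωB97M-V/def2-TZVP//B3LYP-D3(BJ)/def2-SVP in the gas phase proved 12.1 kcal/mol too high.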